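`O=[C:4]=[CH:9]Br.COC(C[CH:3]=[O:5])OC>>COC(C[C@@H:3]1[C@@H:9](Br)[C:4](=O)[O:5]1)OC`

`O=[C:4]=[CH:9]Cl.COC(C[CH:3]=[O:5])OC>>COC(C[C@@H:3]1[C@@H:9](Cl)[C:4](=O)[O:5]1)OC`

Read from left to right, both reactions drawn here are of one class: each is a [2+2] cycloaddition of a ketene with a carbonyl compound to a beta-lactone.

The single change between the two structures is the halogen on C9 of the ketene: bromine in the bromo member, chlorine in the chloro member. C9 is a reacting atom, and the halogen stays bonded to it from reactant to product, beside one hydrogen. The ketene is a chain of oxygen, C4 and C9, with C4 double-bonded to both neighbours. The partner, the same aldehyde in both members, has its carbonyl group at C3 and O5; C3 also carries a hydrogen and a methylene group, and that methylene group is joined to a carbon bearing two methoxy groups.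

In both members two bonds form: C9-C3 joins the halogen-bearing carbon of the ketene to the carbonyl carbon of the aldehyde, and C4-O5 joins the central ketene carbon to the carbonyl oxygen. No bond breaks outright: C9-C4 drops to a single bond, and C3-O5 drops to a single bond.

The products are four-membered lactones. The ring runs C3, C9, C4, O5; C4 keeps its exocyclic carbonyl oxygen, C9 holds the halogen, and C3 holds the dimethoxyethyl chain. The bromo member gives the bromo lactone and the chloro member the chloro lactone, each drawn with defined configuration at C3 and C9.

Electronic energy and the level B3LYP-D3(BJ)/def2-SVP apply to every barrier here; the two barriers have the same kind of zero: the separated molecules; gaps of 1.0 kcal/mol or less are left uncalled; one set of geometries, from the gas phase, serves both media.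

In the gas phase the calculation gives 10.8 kcal/mol for the bromo member and 10.1 kcal/mol for the chloro member; the gap, 0.7 kcal/mol, is too close to call.

The barriers in a conductor-like polarizable continuum model of acetonitrile are 11.1 kcal/mol for the bromo member and 9.4 kcal/mol for the chloro member: the chloro member has the lower barrier, by 1.7 kcal/mol.

Set against the gas phase, the conductor-like model of acetonitrile moves the bromo member's barrier by +0.3 kcal/mol and the chloro member's by -0.7 kcal/mol; the gap, the chloro member's barrier less the bromo member's, goes from -0.7 kcal/mol to -1.7 kcal/mol: a move of 1.0 kcal/mol.

Over 455 counted pairs, made of 355 reactions of this class, a barrier's move has a median size of 0.9 kcal/mol, a gap's move one of 0.7 kcal/mol, and eight of ten gaps move by no more than 1.5 kcal/mol; among the 332 pairs with a called gap in the gas phase the order is the same in the conductor-like model of acetonitrile for 306, the other way round for 5 and too close to call for 21; this pair is among those counted.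

As for a further pair of this class, carry the gap over from the gas phase to the conductor-like model of acetonitrile unchanged and allow 1.5 kcal/mol, which covers eight cases of ten; a barrier by itself moves by 0.9 kcal/mol in the median, more than a gap (0.7 kcal/mol) but less than twice as far; these numbers are on the change of medium alone, not on how true the continuum model is.

For this pair the gap's move is 1.0 kcal/mol: within the 1.5 kcal/mol that covers eight cases of ten; in the gas phase the two are too close to call; in the conductor-like model of acetonitrile the chloro member has the lower barrier.

How often such an estimate holds was counted on some computed cases of the class; for further cases it may hold less often.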